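`CN(C)C(=O)[C@@H:1]1[CH2:5][CH2:9][C:4]1=O`

Two bonds have to be broken, C9-C5 and C1-C4, and none has to be made between atoms that start apart. In the same step C9-C4 rises to a double bond and C5-C1 rises to a double bond. All four of these bonds belong to a single ring, that of the reactant `CN(C)C(=O)[C@@H:1]1[CH2:5][CH2:9][C:4]1=O`, a four-membered carbon ring with a ketone in it. Going round the ring, C1 is joined to C5, C5 to C9, C9 to C4, and C4 to C1 again. C4 is the ketone carbon and bears the ring's one oxygen. C5 and C9 are the two methylene members of the ring, and neither carries a substituent. C1 carries one hydrogen and the dimethylamide group, attached through the amide carbonyl carbon, and it is the one stereocentre as drawn. Both carbonyl carbons of the molecule are therefore bonded to C1. The two methyl groups sit on the amide nitrogen, outside the ring.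

The ring comes apart into two molecules. One holds C1 and C5: it is the alkene `[CH2:5]=[CH:1]C(=O)N(C)C`, in which C5 is a methylene end and C1 keeps its hydrogen and the dimethylamide group, so the amide carbonyl carbon stands directly on the carbon-carbon double bond. With a double bond at C1, the stereocentre of the reactant is gone. The other molecule holds C4 and C9: it is ketene, `[CH2:9]=[C:4]=O`, in which C4 keeps its oxygen and C9 is a methylene end. The whole dimethylamide group thus ends up in the alkene, and the ketene carries no substituent.

For this reaction's class there is a card, counted over 32 reactions that we computed ourselves; as drawn, each is a [2+2] cycloreversion of a cyclobutanone to a ketene and an alkene, and each has a path that joins its two ends; all of them start from a 2-substituted cyclobutanone or a 3-substituted cyclobutanone. A barrier counts from the minimum at the reactant end of the path; all energies are electronic, at ωB97M-V/def2-TZVP//B3LYP-D3(BJ)/def2-SVP in the gas phase. The card's barriers have a median of 55.2 kcal/mol; eight of ten lie between 49.3 kcal/mol and 58.6 kcal/mol. How far such an estimate carries, the members show: left out in turn and given the median of the others, they are missed by 3.6 kcal/mol on the mean; for 41% of them the estimate lies within two kcal/mol. Left out in its turn, this reaction is given 55.3 kcal/mol. The calculation gives a barrier of 54.1 kcal/mol. Among the card's barriers this one lies inside the span that holds eight of ten. At 1.2 kcal/mol too high, the estimate's miss is smaller than the card's mean error of 3.6 kcal/mol. At the saddle point, for C9-C5 the card's middle eight tenths run from 2.46 Å to 2.65 Å, the card's estimate is 2.58 Å, the calculated length 2.44 Å; for C1-C4 the card's middle eight tenths run from 1.68 Å to 1.81 Å, the card's estimate is 1.73 Å, the calculated length 1.83 Å. Judged by how far the bond changes have come, the transition state is central.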